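`O=C(C(F)(F)F)[C:4]#[N+:3][S-:2].CC(C)(C)[C:7]#[CH:8]`

A carbonyl group carrying a trifluoromethyl group sits directly on C4 of `O=C(C(F)(F)F)[C:4]#[N+:3][S-:2]`, and C4 is joined by a triple bond to N3. N3 bears the positive formal charge and is bonded to S2, which bears the negative one, so C4 and S2 are the two ends of a chain of three atoms. In `CC(C)(C)[C:7]#[CH:8]` a tert-butyl group sits on C7, and C7 is joined by a triple bond to C8, which carries a single hydrogen. The two ends of this triple bond thus differ: one carbon bears the tert-butyl group, the other the hydrogen. The reaction as drawn is `O=C(C(F)(F)F)[C:4]#[N+:3][S-:2].CC(C)(C)[C:7]#[CH:8]>>CC(C)(C)[c:7]1[s:2][n:3][c:4](C(=O)C(F)(F)F)[cH:8]1`. The right-hand side is a five-membered ring; going round it, the atoms are C7, S2, N3, C4 and C8. The tert-butyl group stays on C7, the carbonyl group stays on C4, the hydrogen stays on C8, and the formal charges of N3 and S2 are gone from the drawing. The step drawn here, read from left to right, is a 1,3-dipolar cycloaddition of a nitrile sulfide to an alkyne. Two bonds form, C4-C8 and S2-C7. C4 meets C8, the carbon with the hydrogen, and S2 meets C7, the carbon with the tert-butyl group. C4-N3 and C8-C7 are drawn as triple bonds on the left and as ring bonds on the right.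

For what comes next, the level is B3LYP-D3(BJ)/def2-SVP in the gas phase and the energies are given in electronic energy, unless something else is named; a barrier is counted from the complex of the two partners. Likewise, by bond order is meant the Wiberg bond order in the IAO basis. How far apart do C4 and C8, and S2 and C7, stand near the start of the stretch in which the bonds change? At 2% of the stretch of the path in which the bonds change the electronic energy at B3LYP-D3(BJ)/def2-SVP in the gas phase is 4.4 kcal/mol above the complex of the two partners, with C4-C8 at 2.43 Å (bond order 0.10), S2-C7 at 3.61 Å (0.04). Where does the transition state lie? The transition state comes at 15% of the stretch of the path in which the bonds change. Judged by how far the bond changes have come, the transition state is early. How high does it stand? The calculation gives a barrier in electronic energy above the complex of the two partners at B3LYP-D3(BJ)/def2-SVP in the gas phase that comes to 6.2 kcal/mol. Beside it stands a barrier in electronic energy above the complex of the two partners at ωB97M-V/def2-TZVP//B3LYP-D3(BJ)/def2-SVP in the gas phase that comes to 10.0 kcal/mol. Does the path have one stage or several? The path has a single stage. Do C4-C8 and S2-C7 change together or one after the other? Along the path C4-C8 changes before S2-C7. In the calculation, C4-C8 reaches half of its change at 26% of the stretch of the path in which the bonds change. Likewise, S2-C7 reaches half of its change at 56% of that stretch. Where do S2 and C7 stand further along the stretch? At 75% of the stretch of the path in which the bonds change the electronic energy at B3LYP-D3(BJ)/def2-SVP in the gas phase is 40.9 kcal/mol below the complex of the two partners, with C4-C8 at 1.48 Å (bond order 1.07), S2-C7 at 2.40 Å (0.80). At 75% of that stretch the path is not yet at its end: the energy there lies 40.3 kcal/mol above the minimum at the product end of the path. The step has a reaction energy of -81.2 kcal/mol in electronic energy between the minima at the two ends of the path at B3LYP-D3(BJ)/def2-SVP in the gas phase. B3LYP-D3(BJ)/def2-SVP puts this step's reaction energy too high: on the same geometries ωB97M-V/def2-TZVP gives -92.1 kcal/mol.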